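`C[c:8]1[n:1][n:2][cH:3][n:6][n:7]1.C[CH:9]=[CH2:4]>>C[C@:8]12[N:1]=[N:2][C@H:3]([N:6]=[N:7]1)[CH2:4][C@@H:9]2C`

`C[c:8]1[n:1][n:2][cH:3][n:6][n:7]1.CNC(=O)[CH:9]=[CH2:4]>>CNC(=O)[C@@H:9]1[C@@:8]2(C)[N:1]=[N:2][C@H:3]([N:6]=[N:7]2)[CH2:4]1`

The two reactions shown share their class: either one, taken from left to right as drawn, is a Diels-Alder reaction of an azine with an alkene or allene.

The single change between the two reactions is the group on C9: the methyl member carries a methyl group there, the methylcarbamoyl member a methylcarbamoyl group. On the left-hand side of each reaction stand two separate molecules: the azine, whose ring holds the four nitrogens N1, N2, N6 and N7 and the two carbons C3 and C8, and the alkene, whose double bond joins C9 to the end carbon C4. On the right-hand side stands one molecule, a bridged bicycle. It has two bonds that the left-hand side lacks, the same in both members: C8-C9 forms and C3-C4 forms. The alkene carbons now span the ring from C8 to C3. The drawing breaks no bond outright, but bond types change. C9-C4 drops to a single bond. In the ring, C8-N1, C8-N7, N2-C3 and N6-C3 each drop to a single bond, while N1-N2 and N7-N6 each rise to a double bond. The changed group sits directly on one of the atoms whose bonds change. On the left-hand side, C9 is an alkene carbon; on the right-hand side, it is a ring carbon bonded to C8 and C4.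

The reaction energies compared are electronic ones, for the gas phase; one definition serves both members: right-hand side less left-hand side, taken between the separate, relaxed molecules of the two sides; the four numbers rest on the structures optimised at B3LYP-D3(BJ)/def2-SVP; two reaction energies within 1.0 kcal/mol of each other are too close to call; otherwise the more negative one is named as the lower. At M06-2X/def2-TZVP the reaction energy of the methyl member is -23.9 kcal/mol and that of the methylcarbamoyl member -22.6 kcal/mol; the difference comes to 1.3 kcal/mol, and the lower value belongs to the methyl member. For the reaction energy at ωB97M-V/def2-TZVP the calculation returns -25.9 kcal/mol for the methyl member and -25.3 kcal/mol for the methylcarbamoyl member; with a difference of 0.6 kcal/mol no lower member is named. The methylcarbamoyl member's reaction energy less the methyl member's equals the energy of an exchange on paper, in which the methylcarbamoyl member's reaction runs forwards and the methyl member's backwards. The methyl member's reaction energy shifts by -2.0 kcal/mol between M06-2X/def2-TZVP and ωB97M-V/def2-TZVP; the methylcarbamoyl member's shifts by -2.7 kcal/mol; with its sign, the difference is +1.3 kcal/mol before and +0.6 kcal/mol after the change, 0.7 kcal/mol apart. For 319 counted pairs from 277 reactions of the class, a pair's difference changes by a median of 0.3 kcal/mol, against 2.9 kcal/mol for a reaction energy alone, both as sizes; in eight pairs out of ten the change is 0.7 kcal/mol or less; for the 234 pairs that can be ranked at M06-2X/def2-TZVP, the ranking at ωB97M-V/def2-TZVP is the same in 206, reversed in none and too close to call in 28; this pair was itself counted for the class. In the case of one more pair from this class, take the difference at ωB97M-V/def2-TZVP to be its value at M06-2X/def2-TZVP: within 0.7 kcal/mol of that value eight times out of ten; in 206 of the 234 ranked pairs the lower member stays the same; single reaction energies are shifted at least twice as much, 2.9 kcal/mol against 0.3 kcal/mol in the median; the counts compare one setting with the other and give no verdict on either level. For this pair the rule is off by 0.7 kcal/mol, a miss within the 0.7 kcal/mol that covers eight pairs in ten; the ranking that can be given at M06-2X/def2-TZVP, with the methyl member lower, is too close to call at ωB97M-V/def2-TZVP.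

How often such an estimate holds was counted on some computed cases of the class; for further cases it may hold less often.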